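`C[CH:4]([CH:6]=O)[C:1](=O)[C:7](C)(C)C`

The substrate carries a tert-butyl group on the ketone carbon C1, and C7 is the quaternary carbon of that group. Next to C1 stands C4, which bears a methyl group and one hydrogen. C4 also bears the aldehyde carbon C6, which carries its own hydrogen and its oxygen. The ketone carbon and the aldehyde carbon are thus both attached to C4, and the tert-butyl group sits on only one of them. The step as drawn is `C[CH:4]([CH:6]=O)[C:1](=O)[C:7](C)(C)C>>C[C:7](C)(C)[CH:6]=O.C[CH:4]=[C:1]=O`.

Reading the two sides against each other gives the bonds that must change. C7-C1 breaks and C4-C6 breaks, while C7-C6 forms, and C4-C1 rises to a double bond. The tert-butyl group therefore ends up on C6, which keeps its hydrogen and its oxygen and leaves as an aldehyde. C1 keeps its oxygen and, with C4 and the methyl group, becomes a ketene. One molecule gives two, and all of this is drawn as a single step.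

From the structures alone, the forecaster reasoned that the migration would have no charge to assist it. It thought the oxygen on C6 would do no more than polarise that carbon. The forecaster argued that C7, C1, C4 and C6 would be forced into a four-centre arrangement. It also assumed that an alkyl group would be a poor migrator here. The forecaster expected a barrier above those of typical pericyclic rearrangements and below that of outright homolysis of C7-C1.

On the sequence of events, the forecaster reasoned that the migrating group would have to loosen from C1 before it could settle on C6. It expected C7-C1 to stretch first, with C7 sliding toward the aldehyde carbon. Growing ketene character across C1 and C4 should then drive out C6. The forecaster inferred that C4-C6 would let go only once C7-C6 was substantially formed. It concluded that the path would run in two stages through a single saddle. The forecaster judged the transition state to be central, since bond breaking should dominate and the new bond should be only partly formed there.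

The calculation can now be followed along the path. For all that comes next, the level is B3LYP-D3(BJ)/def2-SVP in the gas phase and the energies are given in electronic energy, unless something else is named; a barrier is counted from the minimum at the reactant end of the path. The charges are IAO charges and the bond orders are of Wiberg's kind, in the IAO basis.

The place to watch is C7, the atom shared by the bond being lost and the bond being made, with the remaining carbon-carbon bond at C4 alongside it. In the calculation, 25% into the stretch of the path in which the bonds change, the electronic energy at B3LYP-D3(BJ)/def2-SVP in the gas phase stands at 61.7 kcal/mol above the minimum at the reactant end of the path; C7-C6 is 2.49 Å long (bond order 0.06), C7-C1 is 2.11 Å long (0.62), C4-C6 is 1.54 Å long (0.91).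

Where does the transition state lie? The transition state lies at 56% of the stretch of the path in which the bonds change. The same three bonds are the thing to look at there. On the computed path, 56% into the stretch of the path in which the bonds change, the electronic energy at B3LYP-D3(BJ)/def2-SVP in the gas phase stands at 84.7 kcal/mol above the minimum at the reactant end of the path; C7-C6 is 2.08 Å long (bond order 0.47), C7-C1 is 2.52 Å long (0.18), C4-C6 is 1.65 Å long (0.73). The point at 56% of that stretch is not the path's end: its energy stands 63.8 kcal/mol above the minimum at the product end of the path. The step comes with a 20.9 kcal/mol reaction energy in electronic energy between the minima at the two ends of the path at B3LYP-D3(BJ)/def2-SVP in the gas phase.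

How high is the summit of this path? The climb comes out as an 84.7 kcal/mol barrier in electronic energy above the minimum at the reactant end of the path at B3LYP-D3(BJ)/def2-SVP in the gas phase. Beside it stands an 88.2 kcal/mol barrier in electronic energy above the minimum at the reactant end of the path at ωB97M-V/def2-TZVP//B3LYP-D3(BJ)/def2-SVP in the gas phase. The blind forecast of 58.0 kcal/mol for the barrier in electronic energy above the minimum at the reactant end of the path at B3LYP-D3(BJ)/def2-SVP in the gas phase came out 26.7 kcal/mol too low.

Do the bonds change together or one after the other? For the two breaking bonds, C7-C1 reaches half of its change at 37% of the stretch of the path in which the bonds change, and C4-C6 reaches half of its change at 70% of that stretch. For the forming bond, C7-C6 reaches half of its change at 56% of that stretch. Now the sequence of the two bonds that break. The blind forecast that C7-C1 would change before C4-C6 along the path holds: along the path C4-C6 lags behind C7-C1.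

The saddle point itself can be read bond by bond. C7-C1 is further along than C7-C6 at the transition state, and at the transition state, C4-C6 is less advanced than C7-C6.

The overall form of the path comes next. The blind forecast that the path would run in two stages does not hold: the path runs in one stage. The forecast that the transition state would be central holds: judged by how far the bond changes have come, the transition state is central.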